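Take the reaction as drawn, and look at the groups on and next to the reacting atoms: `CC(=O)OC[C:3](=[C:6]=[O:5])[C:4](C)=[O:1].C[CH:2]=[O:7]>>CC(=O)OC[C:3]1=[C:4](C)[O:1][C@@H:2](C)[O:7][C:6]1=[O:5]`. The step drawn here, read from left to right, is a [4+2] cycloaddition of an alpha-oxoketene with a carbonyl compound to a 1,3-dioxin-4-one. What do you see in `CC(=O)OC[C:3](=[C:6]=[O:5])[C:4](C)=[O:1]`? C3 carries an acetoxymethyl group and is bonded to two carbons: the ketene carbon C6, which bears O5, and the ketone carbon C4. You will find a methyl group on C4, and O1 is its carbonyl oxygen. And in `C[CH:2]=[O:7]`? This is acetaldehyde: C2 bears a methyl group and a hydrogen, and O7 is its carbonyl oxygen.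

Which atoms become bonded? Pair them off by their labels and you get O1-C2 and C6-O7. Those are the two bonds that form, and you will find none that breaks. What happens to the double bonds already there? On the aldehyde side, C2-O7 drops to a single bond. On the other side, O1-C4 drops to a single bond, C3-C6 drops to a single bond, and C4-C3 rises to a double bond.

What is new in `CC(=O)OC[C:3]1=[C:4](C)[O:1][C@@H:2](C)[O:7][C:6]1=[O:5]`? You now have a six-membered ring, running C3, C4, O1, C2, O7, C6 and back to C3. C2 is a stereocentre that bears its methyl group, its hydrogen and the two ring oxygens. C6 bears O5 as a carbonyl oxygen and is bonded to O7 and C3. C4 bears its methyl group and O1, and C3 keeps its acetoxymethyl group.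

Both barriers are electronic energies in the gas phase, counted from the separated molecules, on geometries from B3LYP-D3(BJ)/def2-SVP. At B3LYP-D3(BJ)/def2-SVP this step's barrier is 2.6 kcal/mol, at B3LYP-D3(BJ)/def2-TZVP 7.3 kcal/mol: a move by +4.7 kcal/mol. For that change the class's median is +4.4 kcal/mol over 67 steps computed alike; eight of ten lie between +3.5 kcal/mol and +5.4 kcal/mol; this step lies inside that span. Add the class's median to a barrier at B3LYP-D3(BJ)/def2-SVP: in eight of ten or more of these steps the sum lay within 1.0 kcal/mol of the barrier at B3LYP-D3(BJ)/def2-TZVP; on a next step of the class allow for as much. For this step the sum is 7.0 kcal/mol and the barrier at B3LYP-D3(BJ)/def2-TZVP 7.3 kcal/mol: 0.3 kcal/mol apart, within the allowance; with nothing added the two barriers lie 4.7 kcal/mol apart; this step is one of the 67 steps counted.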